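Start with the groups on the reacting atoms, which you can read straight off the drawing: `Fc1cccc([C:2]#[N+:3][O-:9])c1.CO[C:8]#[C:4]C>>CO[c:8]1[c:2](-c2cccc(F)c2)[n:3][o:9][c:4]1C`. As drawn, from left to right, this step is a 1,3-dipolar cycloaddition of a nitrile oxide to an alkyne.

What sits on the carbon of the nitrile oxide, `[O-:9][N+:3]#[C:2]c1cccc(F)c1`? You find a phenyl ring on C2, and that ring carries a fluorine meta to the point where C2 is attached. From C2 the chain runs through N3 to O9. C2-N3 is drawn as a triple bond, N3 bears a formal positive charge and O9 bears a formal negative charge.

Now turn to the alkyne, `C[C:4]#[C:8]OC`. What do you see at its two carbons? They carry different groups: C8 has a methoxy group, bound through its oxygen, and C4 has a methyl group. The two ends of the alkyne are therefore distinct, and you have to ask which end bonds to which atom of the nitrile oxide. As drawn, C2-C8 forms and O9-C4 forms.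

What does that give you? Look at the product, `CO[c:8]1[c:2](-c2cccc(F)c2)[n:3][o:9][c:4]1C`. C2, N3, O9, C4 and C8 make up a five-membered ring, and the drawing shows no formal charge on N3 or O9. In a Kekulé drawing of that ring, C2-N3 is a double bond. C8-C4, a triple bond in the alkyne, is a double bond there too. The fluorophenyl group stands on C2, the methoxy group on C8 and the methyl group on C4.

All barriers rest on electronic energies from B3LYP-D3(BJ)/def2-SVP; a barrier is counted from the separated molecules; the geometries are those optimised in the gas phase, and a solvent model enters by single-point energies on them. This step's barrier stands at 11.3 kcal/mol in the gas phase and at 12.9 kcal/mol in a conductor-like polarizable continuum model of toluene: a change of +1.6 kcal/mol. Taking the 285 counted steps of the class together, the median shift of the barrier is +1.1 kcal/mol; eight of ten lie between +0.6 kcal/mol and +1.6 kcal/mol; this step belongs to those counted and lies at the upper edge of that span. When a further step of the class is taken up, its barrier in the gas phase plus 1.1 kcal/mol stands for the one in the conductor-like model of toluene, in most cases within 0.5 kcal/mol, the span's greatest distance from the median; that margin is on the change of medium alone. On the present step 11.3 kcal/mol plus 1.1 kcal/mol comes out at 12.4 kcal/mol; computed in the conductor-like model of toluene, the barrier is 12.9 kcal/mol; the two lie 0.5 kcal/mol apart, inside the margin; the barrier in the gas phase, left as it is, lies 1.6 kcal/mol from the value computed in the conductor-like model of toluene.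

How often such an estimate holds was counted on some computed cases of the class; for further cases it may hold less often.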